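`Cl[C:4]#[N+:8][O-:9].COC(=O)[C:2](C(F)F)=[O:6]`

Start with the ring of five atoms in which the bonds change: C4, N8 and O9 from one molecule, C2 and O6 from the other, as drawn in `Cl[C:4]#[N+:8][O-:9].COC(=O)[C:2](C(F)F)=[O:6]>>COC(=O)[C@@:2]1(C(F)F)[O:9][N:8]=[C:4](Cl)[O:6]1`. As drawn, from left to right, this step is a 1,3-dipolar cycloaddition of a nitrile oxide to a carbonyl group. Now read the two structures. In `[O-:9][N+:8]#[C:4]Cl`, C4 carries the chlorine and is triply bonded to N8, and N8 carries O9. In `COC(=O)[C:2](=[O:6])C(F)F`, C2 carries the ester group and the difluoromethyl group and is doubly bonded to O6. Two bonds form, C4-O6 and O9-C2. O6-C2 drops to a single bond, and the ring of the product holds a double bond between N8 and C4.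

So what is the barrier of this step? You can quote one saddle point as several numbers, all correct. Which kind of energy do you take, and from which zero do you count?

Let us fix the setting, unless another is named: electronic energy, ωB97M-V/def2-TZVP//B3LYP-D3(BJ)/def2-SVP, the gas phase, with a barrier measured from the separated molecules. The calculation gives this saddle point a barrier of 2.6 kcal/mol above the separated molecules, in electronic energy at ωB97M-V/def2-TZVP//B3LYP-D3(BJ)/def2-SVP in the gas phase.

Now walk through the kinds of energy. What does zero-point energy make of it? You get a barrier of 3.6 kcal/mol above the separated molecules, in electronic energy with zero-point energy at ωB97M-V/def2-TZVP//B3LYP-D3(BJ)/def2-SVP in the gas phase. Enthalpy comes next, with a barrier of 2.5 kcal/mol above the separated molecules, in enthalpy at ωB97M-V/def2-TZVP//B3LYP-D3(BJ)/def2-SVP in the gas phase. And free energy? Here you meet a barrier of 17.8 kcal/mol above the separated molecules, in free energy (harmonic, 1 atm) at ωB97M-V/def2-TZVP//B3LYP-D3(BJ)/def2-SVP in the gas phase. Treat the low modes after Grimme and you have a barrier of 16.8 kcal/mol above the separated molecules, in free energy (low modes after Grimme, 1 atm) at ωB97M-V/def2-TZVP//B3LYP-D3(BJ)/def2-SVP in the gas phase.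

One more choice remains. A standard state fixes the reference of a free energy: for dissolved molecules, a chosen molar concentration of each species takes the place of a chosen gas pressure. Take that reference and you find a barrier of 15.9 kcal/mol above the separated molecules, in free energy (harmonic, 1 M) at ωB97M-V/def2-TZVP//B3LYP-D3(BJ)/def2-SVP in the gas phase. With the low modes after Grimme as well, the calculation arrives at a barrier of 14.9 kcal/mol above the separated molecules, in free energy (low modes after Grimme, 1 M) at ωB97M-V/def2-TZVP//B3LYP-D3(BJ)/def2-SVP in the gas phase.

Where does the count start? The saddle point also stands at a barrier of 10.7 kcal/mol above the complex of the two partners, in electronic energy at ωB97M-V/def2-TZVP//B3LYP-D3(BJ)/def2-SVP in the gas phase. In free energy, the same zero gives a barrier of 13.3 kcal/mol above the complex of the two partners, in free energy (harmonic, 1 M) at ωB97M-V/def2-TZVP//B3LYP-D3(BJ)/def2-SVP in the gas phase.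

Now turn to the method behind the geometries. How far apart do the two zeros lie there? Counted from the complex of the two partners the barrier in electronic energy at B3LYP-D3(BJ)/def2-SVP in the gas phase is 9.7 kcal/mol higher than counted from the separated molecules. One caution: in a basis of this size each partner borrows the other's basis functions once the two are close, which lowers the complex and the transition state by a few kcal/mol against the separated molecules (basis-set superposition).

Where does the step lead? The ring closes, and the two ends of the path can be compared.

This step shows a reaction energy that comes to -33.3 kcal/mol between the minima at the two ends of the path, in electronic energy at B3LYP-D3(BJ)/def2-SVP in the gas phase. The path has a reaction energy that comes to -42.8 kcal/mol between the minima at the two ends of the path, in electronic energy at ωB97M-V/def2-TZVP//B3LYP-D3(BJ)/def2-SVP in the gas phase.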